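`N#CC[C:9]1=[C:4](C(F)(F)F)[CH2:7][O:5][C:3](=O)[CH2:8]1>>N#CC[C:9]([C:4](C(F)(F)F)=[CH2:7])=[CH2:8].O=[C:3]=[O:5]`

`O=[C:3]1[CH2:8][C:9](c2ccccc2F)=[C:4](C(F)(F)F)[CH2:7][O:5]1>>O=[C:3]=[O:5].Fc1ccccc1[C:9](=[CH2:8])[C:4](C(F)(F)F)=[CH2:7]`

Taken from left to right as drawn, the one reaction is a retro-hetero-Diels-Alder loss of carbon dioxide from a 3,6-dihydro-2-pyranone to a diene and so is the other.

The single change between the two structures is the group on C9: a cyanomethyl group in the cyanomethyl member, a 2-fluorophenyl group in the 2-fluorophenyl member. The left-hand side of each reaction is one molecule, a six-membered ring that holds one oxygen atom, one carbonyl carbon and one carbon-carbon double bond. The ring runs C9, C4, C7, O5, C3, C8 and back to C9, with the double bond between C9 and C4 and a trifluoromethyl group on C4. The right-hand side of each reaction is two molecules: carbon dioxide, which contains C3 and O5, and an open-chain diene with C7 and C8 as its methylene ends. Two bonds break in both members: C8-C3 and C7-O5. C8-C9 rises to a double bond, C4-C7 rises to a double bond, and O5-C3 rises to a double bond, while C9-C4 drops to a single bond. The cyano group of the cyanomethyl member and the fluorine atom of the 2-fluorophenyl member stand further off, within the changed group. The changed group itself stands directly on C9, an atom whose bonds change, on each side: on the left at a ring carbon of the double bond, on the right at an inner carbon of the diene. There C9 is bonded to C4 and to C8, the atom that parts from C3.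

One definition serves both members: right-hand side less left-hand side, taken between the separate, relaxed molecules of the two sides; two reaction energies within 1.0 kcal/mol of each other are too close to call; otherwise the more negative one is named as the lower; neither the kind of energy nor the medium changes: each number is an electronic reaction energy in the gas phase; at neither level is a structure relaxed again: reactants and products stand as optimised at B3LYP-D3(BJ)/def2-SVP.

The reaction energies at M06-2X/def2-TZVP are -0.5 kcal/mol (the cyanomethyl member) and 1.3 kcal/mol (the 2-fluorophenyl member); the two differ by 1.8 kcal/mol, with the cyanomethyl member the lower.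

For the reaction energy at ωB97M-V/def2-TZVP the calculation returns 0.3 kcal/mol for the cyanomethyl member and 1.9 kcal/mol for the 2-fluorophenyl member, so that the cyanomethyl member lies 1.6 kcal/mol lower.

Subtracting the cyanomethyl member's reaction energy from the 2-fluorophenyl member's gives the energy of a formal exchange: the 2-fluorophenyl member's reaction forwards, the cyanomethyl member's backwards.

The shifts from M06-2X/def2-TZVP to ωB97M-V/def2-TZVP are +0.8 kcal/mol (the cyanomethyl member) and +0.6 kcal/mol (the 2-fluorophenyl member); the difference between the two changes by 0.2 kcal/mol, from +1.8 kcal/mol to +1.6 kcal/mol.

From 306 reactions of this class 387 pairs were formed and counted: one reaction energy shifts by 0.3 kcal/mol and a pair's difference by 0.3 kcal/mol (median sizes); in eight pairs out of ten the difference changes by 0.6 kcal/mol at most; a lower member can be named at M06-2X/def2-TZVP in 272 pairs: at ωB97M-V/def2-TZVP the same member is lower in 255, the other in none, and the call is too close in 17; this pair was itself counted.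

If the pair is a new one of this class, take the difference at ωB97M-V/def2-TZVP to be its value at M06-2X/def2-TZVP: within 0.6 kcal/mol of that value eight times out of ten; of the 272 ranked pairs the ranking survives in 255; here the difference is no steadier than a single reaction energy, whose median shift is 0.3 kcal/mol against 0.3 kcal/mol; whether either level is right in itself, these counts do not say.

For this pair the rule is off by 0.2 kcal/mol, a miss within the 0.6 kcal/mol that covers eight pairs in ten; the ranking is the same both times: the cyanomethyl member lies lower at M06-2X/def2-TZVP and at ωB97M-V/def2-TZVP.

How often such an estimate holds was counted on some computed cases of the class; for further cases it may hold less often.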